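Before anything is claimed, what sits on the atoms that react? The reaction as drawn is `C[CH:3]=[O:5].C=[CH:4][C:1](C)(N)[OH:9]>>C[C:1](N)=[O:9].C=[CH:4][CH:3](C)[OH:5]`. C1 carries a methyl group, an amino group, the hydroxyl oxygen O9 and the vinyl carbon C4. H9 sits on O9. C3 is the aldehyde carbon of `C[CH:3]=[O:5]`: it bears a methyl group, a hydrogen and the doubly bonded oxygen O5.

Comparing the two sides fixes what must change. Two bonds form, C3-C4 and O5-H9. Two bonds break, C4-C1 and H9-O9. C1-O9 rises to a double bond, and C3-O5 drops to a single bond. The vinyl group passes from C1 to C3, and H9 passes from O9 to O5. At the transition state the reacting atoms C1, C4, C3, O5, H9 and O9 form a ring of six atoms.

The drawing stops there, so what could be argued from it alone? The forecaster reasoned that C4 would be a poor nucleophile on its own. The forecaster argued that the vinyl fragment would leave C1 easily once O9 began to lose its proton. It concluded that H9-O9 would change before C3-C4 within the same transition state. The forecaster thought that the formation of the amide would soften the barrier of this neutral ring transfer. The forecaster reasoned that a balanced ring of breaking and forming bonds would place the transition state centrally. The forecaster judged that the event would pass as one continuous stage with no hidden intermediate.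

Each of those claims needs a number. Four questions stand open: how high, where, in what sequence, and in how many stages. What follows is electronic energy at B3LYP-D3(BJ)/def2-SVP in the gas phase wherever nothing else is named, with each barrier counted from the complex of the two partners. Also, by bond order is meant the Wiberg bond order in the IAO basis. Take the four bonds that form or break, at a point near the start of the stretch. At 2% of the stretch of the path in which the bonds change the electronic energy at B3LYP-D3(BJ)/def2-SVP in the gas phase is 19.5 kcal/mol above the complex of the two partners, with C3-C4 at 2.35 Å (bond order 0.10), O5-H9 at 1.66 Å (0.10), C4-C1 at 1.59 Å (0.92), H9-O9 at 0.97 Å (0.77).

How high is the top of the climb? For that top the calculation gives a barrier of 43.7 kcal/mol in electronic energy above the complex of the two partners at B3LYP-D3(BJ)/def2-SVP in the gas phase. Beside it stands a barrier of 51.1 kcal/mol in electronic energy above the complex of the two partners at ωB97M-V/def2-TZVP//B3LYP-D3(BJ)/def2-SVP in the gas phase. As to the height, the blind forecast of 32.0 kcal/mol for the barrier in electronic energy above the complex of the two partners at B3LYP-D3(BJ)/def2-SVP in the gas phase was 11.7 kcal/mol too low.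

Where does that top lie? The transition state lies at 46% of the stretch of the path in which the bonds change. The blind forecast that the transition state would be central does not hold: judged by how far the bond changes have come, the transition state is early.

A place on the stretch still leaves the single bonds unexamined. The next thing to know is how they stand against each other at that point. At the transition state, H9-O9 is less advanced than C3-C4, and at the transition state, O5-H9 is less advanced than C4-C1.

Does the stretch as a whole say more? C3-C4 is half changed at 45% of the stretch of the path in which the bonds change, and H9-O9 is half changed at 58% of that stretch. For the sequence of those two bonds, the blind forecast that H9-O9 would change before C3-C4 along the path has the numbers leaning against it: they put C3-C4 ahead, though not by enough on every measure for a firm call.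

And how many stages does the path need? The forecast that the path would run in one stage holds: the path has a single stage.

What do the same four bonds look like at the close of the stretch? At 98% of the stretch of the path in which the bonds change the electronic energy at B3LYP-D3(BJ)/def2-SVP in the gas phase is 4.9 kcal/mol below the complex of the two partners, with C3-C4 at 1.54 Å (bond order 0.99), O5-H9 at 1.00 Å (0.71), C4-C1 at 2.45 Å (0.04), H9-O9 at 1.52 Å (0.16). At 98% of that stretch the path is not yet at its end: the energy there lies 20.7 kcal/mol above the minimum at the product end of the path. The step has a reaction energy in electronic energy between the minima at the two ends of the path at B3LYP-D3(BJ)/def2-SVP in the gas phase that comes to -25.6 kcal/mol.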